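Start with what sits on the reacting atoms in `C/[N:1]=[C:3](\C)[N:4]=[CH2:2]>>C[N:1]1[CH2:2][N:4]=[C:3]1C`: a methyl group on N1, a methyl group on C3, two hydrogens on C2, and N4 bare, bonded to C3 and C2 alone. A class means here the same pattern of bonds that form, break or change their order, between the same elements; its members are steps of two public data sets, computed anew.

What kind of molecule is the reactant? It is an open chain with the backbone N1, C3, N4, C2. You can read two carbon-nitrogen double bonds in it, N1-C3 and N4-C2, and the single bond C3-N4 joins them. C3 stands between the two nitrogens and carries its methyl group. C2 is a methylene end. N1, at the opposite end of the backbone, carries the other methyl group. Neither molecule has a formal charge, and the step is an isomerisation: no atom joins or leaves, and no hydrogen moves.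

Which bonds change, then? Compare the two drawings and you find one new connection: C2-N1 forms. Does anything break outright? Nothing does. Three bonds change their order instead. C2-N4 drops to a single bond. C3-N4 rises to a double bond. C3-N1 drops to a single bond.

And what is new in the product? It is a ring of four atoms, closed by the new bond C2-N1. N1 now bears three carbons: its methyl group, C2 and C3. C2 is now a ring methylene bonded to both nitrogens, and the one double bond of the product lies between C3 and N4.

Geometries from B3LYP-D3(BJ)/def2-SVP; on them electronic energies in the gas phase, barriers from the minimum at the reactant end of the path. Between M06-2X/def2-TZVP and ωB97M-V/def2-TZVP this step's barrier moves by -1.6 kcal/mol: from 35.6 kcal/mol to 34.0 kcal/mol. The class's own record, 33 steps computed alike: a median move of -1.9 kcal/mol, eight of ten from -2.3 kcal/mol to -1.4 kcal/mol: this step lies inside that span. What to allow for on a next step of this class computed alike: 0.5 kcal/mol around the barrier at M06-2X/def2-TZVP with the class's median added, as in eight of ten or more of these steps. For this step the sum is 33.7 kcal/mol and the barrier at ωB97M-V/def2-TZVP 34.0 kcal/mol: 0.3 kcal/mol apart, within the allowance; with nothing added the two barriers lie 1.6 kcal/mol apart; this step is itself among the 33 steps counted.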